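`CC[C@@:7]1(C2CC2)[CH2:1][C:4](=O)[O:5]1>>CC[C:7](C1CC1)=[CH2:1].O=[C:4]=[O:5]` is the cyclopropyl member, and `CC[C@:7]1(c2ccc(F)cc2)[CH2:1][C:4](=O)[O:5]1>>CC[C:7](c1ccc(F)cc1)=[CH2:1].O=[C:4]=[O:5]` is the 4-fluorophenyl member. The two reactions drawn here belong to one class: read from left to right, each is a loss of carbon dioxide from a beta-lactone ([2+2] cycloreversion to an alkene).

What stays the same in both reactions is the core of the reactant. Each reactant is a beta-lactone, a four-membered ring with one oxygen among its members and a carbonyl oxygen outside the ring. The ring runs from the methylene carbon C1 to the carbonyl carbon C4, on to the ring oxygen O5, then to the quaternary carbon C7, and back to C1. An ethyl group stands on C7 in both reactants. Both reactions break the same two ring bonds, C1-C4 and C7-O5, and no bond forms between atoms that were apart. C1-C7 rises to a double bond, and O5-C4 rises to a double bond. The one group that is changed is the remaining substituent on C7: a cyclopropyl group in the cyclopropyl member, a 4-fluorophenyl group in the 4-fluorophenyl member. It is bonded directly to C7, an atom that loses its bond to O5. Each reaction gives two products. One is an alkene in which C7 carries the ethyl group and the changed group, with C1 as its methylene end. The other is carbon dioxide, built from C4, O5 and the carbonyl oxygen.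

The zero of both barriers is the reactant at its lowest located minimum; gaps of 1.0 kcal/mol or less are left uncalled; the barriers are told in electronic energy, in the gas phase; both levels are asked on one set of geometries, optimised at B3LYP-D3(BJ)/def2-SVP. At M06-2X/def2-TZVP, the cyclopropyl member has a barrier of 35.7 kcal/mol and the 4-fluorophenyl member one of 37.7 kcal/mol, a gap of 2.0 kcal/mol with the cyclopropyl member as the lower. At ωB97M-V/def2-TZVP one finds a barrier of 35.6 kcal/mol for the cyclopropyl member and of 37.7 kcal/mol for the 4-fluorophenyl member: the cyclopropyl member has the lower one, by 2.1 kcal/mol. The change from M06-2X/def2-TZVP to ωB97M-V/def2-TZVP moves the cyclopropyl member's barrier by -0.1 kcal/mol and the 4-fluorophenyl member's by 0.0 kcal/mol; with its sign, as the 4-fluorophenyl member's barrier less the cyclopropyl member's, the gap reads +2.0 kcal/mol and then +2.1 kcal/mol: a move of 0.1 kcal/mol. Over 196 counted pairs, made of 106 reactions of this class, the sizes of the moves have these medians: 0.6 kcal/mol for a barrier, 0.3 kcal/mol for a gap; for eight of ten gaps the move is 0.5 kcal/mol or less; of the 145 pairs whose gap is called at M06-2X/def2-TZVP, the order is kept at ωB97M-V/def2-TZVP by 139, turned round by none and too close to call for 6; this pair is one of those counted. Should a further pair of this class come up, the gap at ωB97M-V/def2-TZVP is usually found within 0.5 kcal/mol of the gap at M06-2X/def2-TZVP; a single barrier is another matter: its median move, 0.6 kcal/mol, is at least twice the gap's, 0.3 kcal/mol; the 0.5 kcal/mol comes from the spread of the gaps' moves and holds nothing of the error of either level. For this pair the gap's move is 0.1 kcal/mol: within the 0.5 kcal/mol of eight in ten; the pair's order holds: the cyclopropyl member has the lower barrier at M06-2X/def2-TZVP and at ωB97M-V/def2-TZVP.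

How often such an estimate holds was counted on some computed cases of the class; for further cases it may hold less often.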